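`O=[S:3](=O)(Oc1ccc(-c2ccc3sccc3c2)cc1)[CH:6]1[CH2:2][CH2:5][CH2:4][CH2:1][CH2:7]1`

I look first at the ring that moves: C6-C2-C5-C4-C1-C7. Here is the whole molecule.

`O=[S:3](=O)(Oc1ccc(-c2ccc3sccc3c2)cc1)[CH:6]1[CH2:2][CH2:5][CH2:4][CH2:1][CH2:7]1`

I walk the ring atom by atom. C2 and C7 flank C6, C5 and C1 come next, and C4 sits opposite C6. Everything else hangs from C6. S3 is bonded to C6 and carries its doubly bonded oxygens. Another oxygen links S3 to a benzene ring, and that ring holds a benzothiophene at its far end. No bond forms or breaks: this is a cyclohexane ring moving out of its chair. I need the tools of this study next. The origin of energies and geometries is OrbMol v2, which is a neural network potential. Now I place the substituent. S3 on C6 is axial in the starting chair. The path starts from this chair, which need not be the lower one. The two minima are a chair and a twist-boat.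

The forecaster began from the bare carbon ring, where leaving the chair meant crossing a strained half-chair with several carbons forced towards coplanarity and neighbouring bonds nearly eclipsed. It then noted that the start was not the best chair, for the sulfonyl centre and its ester arm pressed against the axial hydrogens on C5 and C1 and lifted the starting minimum, though the arm could rotate away and the polarised bonds from sulfur to oxygen offered some weak attraction to those hydrogens. As the ring flattened, it reasoned, those contacts eased, yet only in part, because the substituent gained eclipsing with its neighbours at C2 and C7. That put the barrier a little under the value for the parent ring. In the twist-boat it let S3 swing to a roughly outward, pseudo-equatorial position and recover most of the axial penalty, which placed the end point nearer the start than in the parent. It dismissed the distant aryl and fused thiophene units as spectators.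

Now the calculation. Energies are gas-phase electronic energy, counted from the starting form. The path climbs to a saddle point 9.3 kcal/mol above the start. The path was followed from a single initial conformer. On the barrier the forecaster offered 9.5 kcal/mol, which is 0.2 kcal/mol too high. The potential was trained to match ωB97M-V with def2-TZVPD. Next I track the shape of the ring. The total pucker of the ring goes from 0.54 Å in the chair to 0.59 Å at the transition state and to 0.78 Å in the twist-boat. Then I turn to the end point. The second minimum sits 3.8 kcal/mol above the first. I also read off a barrier of 5.5 kcal/mol for the way back. The guess for end minus start, 4.0 kcal/mol, turned out 0.2 kcal/mol too high. The inverted chair lies beyond this step and was not computed.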